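Let us put `C=[C:6](C)[C:3](=O)[NH:1][C:9](=O)O` on the board and begin where the forecaster began. The forecaster pictured a four-centre migration of the alkenyl carbon from one carbonyl carbon to the other. We can read the bookkeeping off the drawing ourselves. C6 carries a methyl group and a methylene end, and it is bonded to the amide carbonyl carbon C3. N1 sits between C3 and the carboxyl carbon C9. In the products, `C=[C:6](C)[C:9](=O)O` and `O=[C:3]=[NH:1]`, C6 is attached to C9. The bond C9-C6 forms. The bond C3-C6 breaks. The bond N1-C9 breaks. The bond N1-C3 rises to a double bond. The four reacting atoms C6, C3, N1 and C9 close a ring of four atoms at the transition state.

Now the reasoning toward the numbers. The forecaster argued that a four-membered array of heavy atoms would force poor orbital overlap on the migrating carbon. It reasoned that the two carbonyl groups would have to twist out of conjugation as C6 slides across. The forecaster thought the alkenyl pi system could spread some charge at the migrating carbon, and it thought the nitrogen lone pair and the oxygen on C9 could steady the partial charges. In the forecaster's view none of this would remove the basic cost of the geometry, so it expected a barrier in the range it associated with shifts of carbon groups of this kind.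

On the look of the saddle point, the forecaster reasoned that bond making and bond breaking would be balanced. It expected the two ends of the path to lie close in energy, so the transition state should sit midway. From that the forecaster pictured C6 almost equidistant between C3 and C9. The breaking bond should be stretched, and the forming bond was expected to be slightly the longer of the two.

So much for what the structures alone suggest to a reader. We turn to the geometry of the optimised saddle point, and we take the new bond as our starting question. How close has C6 come to C9? The optimised structure has C9-C6 measuring 1.72 Å at the transition state, against C9-C6 measuring 1.49 Å at the product end of the path. The blind forecast of 2.15 Å for C9-C6 at the transition state was 0.43 Å too long.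

Next we ask about the bond that C6 gives up. It starts with C3-C6 measuring 1.50 Å at the reactant end of the path, and the saddle point shows C3-C6 measuring 1.91 Å at the transition state. On this distance, the forecast of 2.05 Å for C3-C6 was 0.14 Å too long, which counts as a hit. Setting the two carbon-carbon distances side by side, C3-C6 at the transition state, 1.91 Å, is longer than C9-C6, 1.72 Å. The forecaster's guess that the forming bond would be slightly the longer of the two did not hold.

The third side of the ring is the bond from nitrogen to the carboxyl carbon. We find N1-C9 measuring 1.39 Å at the reactant end of the path and then N1-C9 measuring 1.60 Å at the transition state.

Lengths tell us where the atoms are; for how much bonding is left we need bond orders. A word on definitions: bond orders are Wiberg bond orders in the IAO basis and charges are IAO charges, at B3LYP-D3(BJ)/def2-SVP. In these terms, C9-C6 has covered 67% of the way to its product bond order at the transition state, and C3-C6 has covered 60% of the way to its product bond order. For the nitrogen side, N1-C9 has covered 38% of the way to its product bond order. The remaining ring bond shows an N1-C3 bond order of 1.46. Over the whole set, on average the three forming and breaking bonds stand at 55% of their change in bond order. As to where the saddle point sits along the path, the blind forecast that the transition state would be central holds: this is a central transition state.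

That leaves the height of the climb, which we have kept for the end. We fix the convention on the board: energies are given in electronic energy at ωB97M-V/def2-TZVP//B3LYP-D3(BJ)/def2-SVP in the gas phase, unless something else is named, and a barrier is counted from the minimum at the reactant end of the path. The two ends of the path are separated by a reaction energy of 6.6 kcal/mol in electronic energy between the minima at the two ends of the path at ωB97M-V/def2-TZVP//B3LYP-D3(BJ)/def2-SVP in the gas phase. At this level, the two ends lie further apart in energy than the forecaster expected. For the climb itself the calculation gives a barrier of 82.0 kcal/mol in electronic energy above the minimum at the reactant end of the path at ωB97M-V/def2-TZVP//B3LYP-D3(BJ)/def2-SVP in the gas phase. The blind forecast of 56.0 kcal/mol for the barrier in electronic energy above the minimum at the reactant end of the path at ωB97M-V/def2-TZVP//B3LYP-D3(BJ)/def2-SVP in the gas phase was 26.0 kcal/mol too low.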